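Start with what sits at the reacting atoms, as drawn: `C/[N+:6]([CH2-:10])=[CH:7]/[C:2](C)=[O:1].Cl[C:4]#[CH:5]>>C[N:6]1[CH2:10][C:4](Cl)=[CH:5][C@H:7]1[C:2](C)=[O:1]`.

The step drawn here, read from left to right, is a 1,3-dipolar cycloaddition of an azomethine ylide to an alkyne.

The ylide is an open chain through N6, which carries a methyl group and a formal plus charge. C10 is a methylene end on N6 with a formal minus charge. C7 is the other end: it has one hydrogen, a double bond to N6, and an acetyl group whose carbonyl carbon is C2, with O1 as its oxygen. The alkyne is chloroacetylene: C4 bears the chlorine and C5 bears a hydrogen. Two bonds form, C7-C5 and C10-C4. C5-C4 is a triple bond in the alkyne and a double bond in the product. The product ring has five atoms: N6, C10, C4, C5 and C7. N6 has no formal charge there and has single bonds alone, and C7 is a stereocentre with its configuration drawn.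

The level is B3LYP-D3(BJ)/def2-SVP throughout, and the kind of energy is electronic; every barrier is taken from the separated molecules; a solvent model enters by single points alone, on the geometries optimised in the gas phase. For this step a barrier of 2.8 kcal/mol in the gas phase stands beside one of 4.6 kcal/mol in a conductor-like polarizable continuum model of acetonitrile: the change of medium shifts the barrier by +1.8 kcal/mol. Across the 142 steps counted in this class, the same change of medium shifts the barrier by +2.6 kcal/mol in the median, and by +1.8 kcal/mol to +3.2 kcal/mol in eight of ten; this step is one of the counted; it lies at the lower edge of that span. As for a further step of this class, add 2.6 kcal/mol to its barrier in the gas phase to estimate the one in the conductor-like model of acetonitrile, the margin being 0.8 kcal/mol (so far does the span reach from its median); the margin is as wide as the shift scatters in the class and says nothing of a model's accuracy. On the present step 2.8 kcal/mol plus 2.6 kcal/mol comes out at 5.4 kcal/mol; the barrier computed in the conductor-like model of acetonitrile is 4.6 kcal/mol, so that 0.8 kcal/mol lies between the two, inside the margin; the barrier in the gas phase, left as it is, lies 1.8 kcal/mol from the value computed in the conductor-like model of acetonitrile.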